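`CC(C)(C)[C:9]1=[CH:2][CH2:3][CH2:7]1>>CC(C)(C)[C:9]([CH:2]=[CH2:3])=[CH2:7]`

`CO[C:9]1=[CH:2][CH2:3][CH2:7]1>>CO[C:9]([CH:2]=[CH2:3])=[CH2:7]`

The two reactions shown share their class: either one, taken from left to right as drawn, is an electrocyclic ring opening of a cyclobutene.

Same in both, the tert-butyl member and the methoxy member: the four carbons C9, C2, C3 and C7, and what happens to their bonds. Each left-hand side is a four-membered carbon ring holding one double bond. That double bond is C2-C9, and C3 and C7 are the two ring methylene carbons, bonded to each other. Each right-hand side is an open chain with two double bonds. Bond changes, once for both: C3-C7 breaks, which removes the ring. C2-C9 drops to a single bond. C2-C3 rises to a double bond, and C7-C9 rises to a double bond. The one group changed: tert-butyl, bonded through its central carbon, against methoxy, bonded through its oxygen. On both sides it sits directly on C9, an atom whose bonds change. C2 and C7 are next to that position, and C3 lies further off.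

The reaction energies compared are electronic ones, from the single level B3LYP-D3(BJ)/def2-SVP; the four numbers rest on the structures optimised in the gas phase; a reaction energy is, for both members, the difference between the reactant and the product, each at its lowest located minimum, left-hand side subtracted from right-hand side; reaction energies are ranked with their signs, the more negative being the lower, and not ranked at 1.0 kcal/mol or less apart.

In the gas phase the tert-butyl member shows a reaction energy of -4.6 kcal/mol, the methoxy member one of -9.1 kcal/mol; the two differ by 4.5 kcal/mol, with the methoxy member the lower.

The reaction energies in a conductor-like polarizable continuum model of acetonitrile are -5.4 kcal/mol (the tert-butyl member) and -9.8 kcal/mol (the methoxy member): a difference of 4.4 kcal/mol, and the methoxy member lies lower.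

The difference, the methoxy member's reaction energy less the tert-butyl member's, is itself a reaction energy: that of a formal exchange, the methoxy member's reaction run forwards and the tert-butyl member's run backwards.

Between the gas phase and the conductor-like model of acetonitrile the shifts in reaction energy are -0.8 kcal/mol for the tert-butyl member, -0.7 kcal/mol for the methoxy member; with its sign, the difference is -4.5 kcal/mol before and -4.4 kcal/mol after the change, 0.1 kcal/mol apart.

For this class the count runs over 177 pairs, which draw on 120 reactions: this change of medium shifts a reaction energy by 0.6 kcal/mol and the difference within a pair by 0.3 kcal/mol, median sizes; in eight pairs out of ten the difference changes by at most 0.7 kcal/mol; of 114 pairs with a lower member in the gas phase, that member is still the lower in the conductor-like model of acetonitrile in 107, the other one in none, and the call is too close in 7; this pair was itself counted.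

Looking ahead to the next pair of this class, the difference in the gas phase is kept as the estimate in the conductor-like model of acetonitrile, with 0.7 kcal/mol either way covering eight cases out of ten; of the 114 ranked pairs the ranking survives in 107; single reaction energies are shifted at least twice as much, 0.6 kcal/mol against 0.3 kcal/mol in the median; the counts compare one setting with the other and give no verdict on the continuum model.

This pair's own difference changes by 0.1 kcal/mol between the two settings, within the rule's 0.7 kcal/mol; the methoxy member stays the lower member, in the gas phase and in the conductor-like model of acetonitrile.

How often such an estimate holds was counted on some computed cases of the class; for further cases it may hold less often.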